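Good morning, everyone; start with the drawing, `O=C(C(F)(F)F)/[CH:2]=[S+:3]/[O-:8].c1cc(C[C:4]#[CH:7])co1>>O=C(C(F)(F)F)[C@H:2]1[S:3][O:8][CH:7]=[C:4]1Cc1ccoc1`. Look at the groups on the reacting atoms. C2 carries one hydrogen and a carbonyl group, and that carbonyl group bears a trifluoromethyl group. C2 is double-bonded to S3, S3 holds O8, and the drawing gives S3 a formal plus charge and O8 a formal minus charge. Now the other partner. C7 is the terminal carbon of the alkyne and keeps its hydrogen, while C4 carries a methylene group, and that methylene group leads to a furan ring.

Now compare the two sides of the drawing, and you find two new bonds: C2-C4 forms and O8-C7 forms. C2, S3, O8, C7 and C4 make up the new ring of the product, with C2 as a stereocentre. C2-S3 drops to a single bond. C4-C7, a triple bond on the left, is a double bond on the right. The formal charges on S3 and O8 are gone on the right. The carbonyl group, the trifluoromethyl group, the methylene group and the furan ring are drawn alike on both sides, and you can leave them out of the count.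

Give the step its name. The step drawn here, read from left to right, is a 1,3-dipolar cycloaddition of a sulfine (a thiocarbonyl oxide) to an alkyne. This sulfine has two forms, and this step starts from the one with the larger group on carbon across from the oxygen; its barrier and reaction energy count from that form alone.

You need two conventions for all that comes. Unless the sentence names something else, read every energy as electronic energy at B3LYP-D3(BJ)/def2-SVP in the gas phase and every barrier as measured from the complex of the two partners. By bond order is meant the Wiberg bond order in the IAO basis, by charge the IAO charge.

Walk along the path now, starting from the reactant end. Along the path the bonds change in one stage. Look at the gap between C2 and C4 and at the gap between O8 and C7. Once 25% of the stretch of the path in which the bonds change lies behind, the electronic energy at B3LYP-D3(BJ)/def2-SVP in the gas phase has come to 16.8 kcal/mol above the complex of the two partners; C2-C4 measures 2.43 Å (bond order 0.17), O8-C7 measures 2.20 Å (0.20).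

Where does the transition state lie? The transition state is reached at 39% of the stretch of the path in which the bonds change. How high does it stand? The calculation gives a barrier of 19.1 kcal/mol at B3LYP-D3(BJ)/def2-SVP in the gas phase, in electronic energy, above the complex of the two partners. Beside it stands a barrier of 27.6 kcal/mol at ωB97M-V/def2-TZVP//B3LYP-D3(BJ)/def2-SVP in the gas phase, in electronic energy, above the complex of the two partners. Early or late, then? Early or late is judged here by the bond orders: on average the two forming bonds have come 32% of their way at the transition state (early under 40%, late over 60%), which makes it early; the place on the way, in per cent of the stretch, is a second measure.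

Now go beyond the transition state. Return to the same two pairs, C2 with C4 and O8 with C7. Once 97% of the stretch of the path in which the bonds change lies behind, the electronic energy at B3LYP-D3(BJ)/def2-SVP in the gas phase has come to 39.1 kcal/mol below the complex of the two partners; C2-C4 measures 1.63 Å (bond order 0.92), O8-C7 measures 1.41 Å (1.03). Mind you, at 97% of that stretch the path is not yet at its end: the energy there lies 15.1 kcal/mol above the minimum at the product end of the path. For the step as drawn, the calculation finds a -54.2 kcal/mol reaction energy at B3LYP-D3(BJ)/def2-SVP in the gas phase, in electronic energy, between the minima at the two ends of the path. Oxidised sulfur needs a larger basis than def2-SVP. On the same geometries the more reliable ωB97M-V/def2-TZVP gives this step a reaction energy of -46.3 kcal/mol.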